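`C[C:9]1=[C:1](N)C[C:4](N)=[N:7]N1`

Four atoms carry the whole change in this step: C1, C4, N7 and C9, and at the saddle point these reacting atoms form a ring of four atoms. The starting material is `C[C:9]1=[C:1](N)C[C:4](N)=[N:7]N1`. As drawn it is a six-membered ring that holds a carbon-carbon double bond, C9-C1, and a carbon-nitrogen double bond, C4-N7. C9 bears the methyl group and is joined to the ring nitrogen that carries a hydrogen; that nitrogen is in turn joined to N7. C1 and C4 each bear an amino group, and one methylene carbon links them.

The product is `C[C@@:9]12N[N:7]1[C@:4]1(N)C[C@@:1]12N`. Two bonds form across the ring. C4-C1 forms, and with the methylene carbon between these two atoms a three-membered carbon ring closes. C9-N7 forms, and with the nitrogen between them a second three-membered ring closes. C9-C1 drops to a single bond. C4-N7 drops to a single bond. The outcome is a compact cage of small rings, with all four atoms now saturated.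

As someone who makes molecules, I ask two plain things of such a step. How high is the barrier? And how far does the number depend on the level chosen for the energy?

A word on conventions comes before any number: energies are given in electronic energy at B3LYP-D3(BJ)/def2-SVP in the gas phase, unless something else is named, and a barrier is counted from the minimum at the reactant end of the path. For the climb from `CC1=C(N)CC(N)=NN1`, the optimised structures yield a barrier in electronic energy above the minimum at the reactant end of the path at B3LYP-D3(BJ)/def2-SVP in the gas phase that comes to 98.8 kcal/mol. For the change from one end of the path to the other, the same structures yield a reaction energy of 78.2 kcal/mol in electronic energy between the minima at the two ends of the path at B3LYP-D3(BJ)/def2-SVP in the gas phase.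

What does the dispersion term contribute? With that term left out, the result is a barrier in electronic energy above the minimum at the reactant end of the path at B3LYP/def2-SVP//B3LYP-D3(BJ)/def2-SVP in the gas phase that comes to 99.5 kcal/mol. Stated as a shift, at B3LYP-D3(BJ)/def2-SVP, in electronic energy, the D3(BJ) dispersion term moves the barrier, counted from the minimum at the reactant end of the path, by 0.8 kcal/mol, which counts as about the same.

Next comes a different level, applied to the structures already in hand. It returns a barrier in electronic energy above the minimum at the reactant end of the path at M06-2X/def2-TZVP//B3LYP-D3(BJ)/def2-SVP in the gas phase that comes to 92.0 kcal/mol. Its companion value is a reaction energy of 68.3 kcal/mol in electronic energy between the minima at the two ends of the path at M06-2X/def2-TZVP//B3LYP-D3(BJ)/def2-SVP in the gas phase. Set against the geometry's own level, going from B3LYP-D3(BJ)/def2-SVP to M06-2X/def2-TZVP//B3LYP-D3(BJ)/def2-SVP, in electronic energy in the gas phase, lowers the barrier, counted from the minimum at the reactant end of the path, by 6.8 kcal/mol.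

What does the remaining level say about this saddle point? Here the calculation finds a barrier in electronic energy above the minimum at the reactant end of the path at ωB97M-V/def2-TZVP//B3LYP-D3(BJ)/def2-SVP in the gas phase that comes to 90.2 kcal/mol. Beside it stands a reaction energy of 68.1 kcal/mol in electronic energy between the minima at the two ends of the path at ωB97M-V/def2-TZVP//B3LYP-D3(BJ)/def2-SVP in the gas phase. Against the geometry's own level, going from B3LYP-D3(BJ)/def2-SVP to ωB97M-V/def2-TZVP//B3LYP-D3(BJ)/def2-SVP, in electronic energy in the gas phase, lowers the barrier, counted from the minimum at the reactant end of the path, by 8.5 kcal/mol.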